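`C=C[C:9]#[N+:4][O-:6].CCS(=O)(=O)[C:5]#[N:3]>>C=C[c:9]1[n:4][o:6][c:5](S(=O)(=O)CC)[n:3]1`

`FC(F)(F)[C:9]#[N+:4][O-:6].CCS(=O)(=O)[C:5]#[N:3]>>CCS(=O)(=O)[c:5]1[o:6][n:4][c:9](C(F)(F)F)[n:3]1`

As drawn, from left to right, either reaction is a 1,3-dipolar cycloaddition of a nitrile oxide to a cyano group.

The single change between the two structures is the group on C9: a vinyl group in the vinyl member, a trifluoromethyl group in the trifluoromethyl member. C9 is a reacting atom. It gains a bond in each reaction, and the varied group stands directly on it. In both members the nitrile oxide has C9 triply bonded to N4, with a formal positive charge on N4 and a formal negative charge on O6, which is bonded to N4. The other molecule is the same in both members: ethanesulfonyl cyanide, in which a sulfur atom carries an ethyl group, two oxygen atoms and the cyano group, attached through C5, with C5 triply bonded to N3. Two bonds form in each reaction, C9-N3 and O6-C5, and no drawn bond breaks. C9-N4 and N3-C5, triple bonds in the reactants, stand as ring bonds in the products. The atoms C9, N4, O6, C5 and N3 thereby close a five-membered ring. Each product is an oxadiazole that keeps the varied group on C9 and bears the ethylsulfonyl group on C5, with no formal charges drawn.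

No structure is optimised anew for either level: the geometries are those of B3LYP-D3(BJ)/def2-SVP; no lower barrier is named where the two lie within 1.0 kcal/mol; the kind of energy and the medium stay the same throughout: electronic energy, in the gas phase; the two barriers have one kind of zero: the separated molecules.

At B3LYP-D3(BJ)/def2-SVP the barrier is 3.6 kcal/mol for the vinyl member and 7.2 kcal/mol for the trifluoromethyl member; the vinyl member's is the lower by 3.6 kcal/mol.

At B3LYP-D3(BJ)/def2-TZVP the calculation gives 7.3 kcal/mol for the vinyl member and 10.6 kcal/mol for the trifluoromethyl member: the two lie 3.3 kcal/mol apart, and the vinyl member has the lower barrier.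

Going from B3LYP-D3(BJ)/def2-SVP to B3LYP-D3(BJ)/def2-TZVP, the barrier of the vinyl member moves by +3.7 kcal/mol, that of the trifluoromethyl member by +3.4 kcal/mol; the gap, the trifluoromethyl member's barrier less the vinyl member's, goes from +3.6 kcal/mol to +3.3 kcal/mol: a move of 0.3 kcal/mol.

Among 60 counted pairs that 45 reactions of the class form, a single barrier moves by a median of 2.6 kcal/mol, the gap of a pair by a median of 0.3 kcal/mol, signs left aside; eight of ten gaps keep within 0.6 kcal/mol; of the 44 pairs whose gap is called at B3LYP-D3(BJ)/def2-SVP, the order is kept at B3LYP-D3(BJ)/def2-TZVP by 41, turned round by none and too close to call for 3; this pair is among those counted.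

As for a further pair of this class, what the gap is at B3LYP-D3(BJ)/def2-SVP serves as the estimate at B3LYP-D3(BJ)/def2-TZVP, and 0.6 kcal/mol is what eight of ten keep within; a barrier by itself moves by 2.6 kcal/mol in the median, at least twice as far as a gap (0.3 kcal/mol); the 0.6 kcal/mol comes from the spread of the gaps' moves and holds nothing of the error of either level.

This pair's own move of the gap, 0.3 kcal/mol, lies within the 0.6 kcal/mol of eight in ten; and the order stands: the lower barrier is the vinyl member's at B3LYP-D3(BJ)/def2-SVP and at B3LYP-D3(BJ)/def2-TZVP.

How often such an estimate holds was counted on some computed cases of the class; for further cases it may hold less often.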